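How much does it take to get from one side to the other of `Clc1ccccc1[CH2:2][C:3]Cl>>Clc1ccccc1/[CH:2]=[CH:3]/Cl`?

Start with what the drawing shows. On the left, C3 carries a chlorine and has only one other neighbour, C2. C2 carries the benzene ring, which has its own chlorine on the adjacent ring carbon, and two hydrogens, one of them the named H2. On the right, C2 and C3 are joined by a double bond, and each carries one hydrogen. The step drawn here, read from left to right, is a 1,2-shift of hydrogen in a singlet carbene. H2-C3 forms and H2-C2 breaks, and in the same step C2-C3 rises to a double bond. The ring and both chlorine atoms keep their bonds as drawn.

What has to be known? How long are the two bonds to H2 at the saddle point? How far has each changed there? Where between the two ends does that point lie? What happens to the charges on C2 and C3? Only then can the opening question be taken up again.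

A length at the saddle point needs its end points for comparison. The bond that breaks begins as H2-C2 measuring 1.12 Å at the reactant end of the path, and the bond that forms ends as H2-C3 measuring 1.09 Å at the product end of the path. Between those two ends, the optimised structure has lengths of 1.35 Å for H2-C3 and 1.29 Å for H2-C2 at the transition state.

How far has each bond changed? Charges are IAO charges and bond orders are Wiberg bond orders in the IAO basis, at B3LYP-D3(BJ)/def2-SVP. The calculation finds H2-C3 with a bond order of 0.42 at the transition state and H2-C2 with a bond order of 0.48. The carbon framework of the step shows C2-C3 with a bond order of 1.41. Set against the ends of the path, H2-C3 has covered 41% of the way to its product bond order, and H2-C2 has covered 44% of the way to its product bond order. On average the two forming and breaking bonds stand at 43% of their change in bond order.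

Where does that leave the saddle point? The saddle point is central, and along the path the bonds change in one stage.

And the charges on the two carbons between which H2 travels? The one that gives up H2 has a charge of -0.27 e on C2 at the reactant end of the path and a charge of -0.13 e on C2 at the transition state. The one that receives H2 has a charge of -0.15 e on C3 at the reactant end of the path and a charge of -0.28 e on C3 at the transition state.

Now the opening question. Barriers are counted from the minimum at the reactant end of the path; unless something else is named they are given in enthalpy, in the gas phase, at ωB97M-V/def2-TZVP//B3LYP-D3(BJ)/def2-SVP. How much does the answer depend on the method? Keeping the structures of the saddle point and of the minima on both sides as B3LYP-D3(BJ)/def2-SVP gave them, the barrier in enthalpy above the minimum at the reactant end of the path in the gas phase is 6.7 kcal/mol at B3LYP-D3(BJ)/def2-SVP, 7.2 kcal/mol at B3LYP-D3(BJ)/def2-TZVP, 5.7 kcal/mol at M06-2X/6-311+G(d,p), 5.3 kcal/mol at PBE0-D3(BJ)/def2-TZVP and 6.9 kcal/mol at ωB97M-V/def2-TZVP.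

Does the surrounding medium move it? Going from the gas phase to a conductor-like polarizable continuum model of acetonitrile at B3LYP-D3(BJ)/def2-SVP, in electronic energy, moves the barrier, counted from the reactant at its lowest located minimum, by 0.4 kcal/mol, which counts as about the same. With the other model of the same medium, going from the gas phase to the SMD (solvation model based on density) continuum model of acetonitrile at B3LYP-D3(BJ)/def2-SVP, in electronic energy, lowers the barrier, counted from the reactant at its lowest located minimum, by 1.3 kcal/mol.

One question remains: where does the step end? The path closes with a reaction energy in enthalpy between the minima at the two ends of the path at ωB97M-V/def2-TZVP//B3LYP-D3(BJ)/def2-SVP in the gas phase that comes to -57.5 kcal/mol.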